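The groups on the reacting atoms, two carbons and three nitrogens, can be read directly from the structures: `COC(OC)/[C:5](=[N:1]\C)[C:8](C)=[N+:4]=[N-:6]>>COC(OC)[c:5]1[n:1](C)[n:6][n:4][c:8]1C`. As drawn, from left to right, this step is a ring closure of an alpha-diazoimine to a 1,2,3-triazole.

In this case the drawn structures settle the bookkeeping of atoms and bonds, and that bookkeeping is the subject of this account. The reactant, `C/[N:1]=[C:5](/[C:8](C)=[N+:4]=[N-:6])C(OC)OC`, is an open chain. C5 is the imine carbon. It bears a dimethoxymethyl group, a carbon with one hydrogen and two methoxy groups, and a single bond joins it to C8. N1, the imine nitrogen, carries a methyl group and is doubly bonded to C5. C8 is the diazo carbon. It carries a second methyl group and is doubly bonded to N4, and N4 is in turn doubly bonded to the terminal nitrogen N6. N4 has the formal positive charge and N6 the formal negative charge. None of the five reacting atoms bears a hydrogen, and neither methoxy oxygen is bonded to one of them. The carbon that holds the two methoxy groups stands next to C5.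

The one new bond as drawn is N1-N6. It joins the imine nitrogen to the end of the diazo chain, and the sequence N1, C5, C8, N4, N6 closes on itself. No bond is drawn as broken, and every atom of the reactant stays in the one product molecule. That product, `COC(OC)[c:5]1[c:8](C)[n:4][n:6][n:1]1C`, is a triazole with a five-membered ring and no formal charges. The ring runs C5, N1, N6, N4, C8 and back to C5. N1 keeps its methyl group and now has three neighbours: that methyl carbon, C5 and N6. In a drawing of the ring with localised bonds, C5-C8 gains double-bond character, and N1-C5 and N4-C8 each drop to a single bond. N4 and N6 stand side by side in the ring, and N4 is bonded to C8. The dimethoxymethyl group stays on C5, and the second methyl group stays on C8. C5 is bonded in the ring to both N1 and C8, so each of its two ring neighbours carries a methyl group.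

Energies are electronic, at B3LYP-D3(BJ)/def2-SVP in the gas phase, counted from the minimum at the reactant end of the path; how far a bond has come means the share made of its change in Wiberg bond order between the path's two ends. This step's barrier is 4.5 kcal/mol and its reaction energy -30.9 kcal/mol. The saddle point in numbers: N1-N6 2.41 Å (bond order 0.24). At the saddle point the forming bond has come 14% of its way; its class, 54 steps computed alike, has a median of 20%, with eight of ten from 16% to 23%: this step lies under the lower end of that span. Of these steps the half with a reaction energy of -22.4 kcal/mol or under has its saddle points at a median of 19%, the other half at 21%: in this class the bonds have come less far at the saddle points of the more downhill steps; this step is of the more downhill half. Beside two other classes computed alike, from the most downhill on, each with its median reaction energy and the median of how far the bonds have come at its saddle points: 67 steps of the kind a diimide reduction of an alkyne: -89.5 kcal/mol, 15%; this step's own class, 54 steps: -22.4 kcal/mol, 20%; 54 steps of the kind an ester pyrolysis (syn elimination of an acid from a carboxylic or carbonic ester): +9.6 kcal/mol, 53%.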